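`O=C(C(F)(F)F)[C:9]1=[C:6](C(F)(F)F)[C@H:4]2CC[C@@H:2]1[C:5]2=[O:8]>>[O+:8]#[C-:5].O=C(C(F)(F)F)[C:9]1=[CH:2]CC[CH:4]=[C:6]1C(F)(F)F`

`Fc1cccc([C:9]2=[C:6](C(F)(F)F)[C@@H:4]3CC[C@H:2]2[C:5]3=[O:8])c1>>[O+:8]#[C-:5].Fc1cccc([C:9]2=[CH:2]CC[CH:4]=[C:6]2C(F)(F)F)c1`

The pair shown is made of two reactions of a single class: from left to right as drawn, a cheletropic loss of carbon monoxide from a cyclic ketone to a diene each time.

In the trifluoroacetyl member and the 3-fluorophenyl member alike, the left-hand side is one molecule, a bicyclic ketone, and the right-hand side is two: carbon monoxide and a six-membered ring with two carbon-carbon double bonds. On the left, the six-membered ring runs through C9, C6, C4, two methylene carbons and C2, and the carbonyl carbon C5, which bears O8, links C2 and C4 as a one-atom bridge. C6 carries a trifluoromethyl group on both sides of each reaction. The two bonds C2-C5 and C4-C5 break, and C5 and O8 stand on the right as carbon monoxide, drawn with a triple bond between them, a formal plus charge on O8 and a formal minus charge on C5. In the ring, the C9-C6 double bond of the left-hand side drops to a single bond. C2-C9 and C6-C4, single on the left, each rise to a double bond, and the diene on the right runs C2, C9, C6, C4. One group is changed between the members, the one on C9: a trifluoroacetyl group, bonded through its carbonyl carbon, in the trifluoroacetyl member, and a 3-fluorophenyl group, bonded through a ring carbon, in the 3-fluorophenyl member. On both sides of each reaction this group sits directly on C9, an atom whose ring bonds change, and C9 is next to C2, one end of a breaking bond.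

Lower means further towards the negative; at 1.0 kcal/mol or less apart, two reaction energies are too close to call; the same structures, those optimised in the gas phase, are used in both media; the level B3LYP-D3(BJ)/def2-SVP and electronic energy are common to the four reaction energies; right-hand side less left-hand side, taken between the separate, relaxed molecules of the two sides: that is either member's reaction energy. The trifluoroacetyl member's reaction energy in the gas phase amounts to 9.5 kcal/mol, the 3-fluorophenyl member's to 12.6 kcal/mol; the two differ by 3.1 kcal/mol, with the trifluoroacetyl member the lower. Taken in a conductor-like polarizable continuum model of acetonitrile, the reaction energy is 9.9 kcal/mol in the trifluoroacetyl member's case and 14.1 kcal/mol in the 3-fluorophenyl member's, so that the trifluoroacetyl member lies 4.2 kcal/mol lower. The difference, the 3-fluorophenyl member's reaction energy less the trifluoroacetyl member's, is itself a reaction energy: that of a formal exchange, the 3-fluorophenyl member's reaction run forwards and the trifluoroacetyl member's run backwards. From the gas phase to the conductor-like model of acetonitrile, +0.4 kcal/mol is the shift of the trifluoroacetyl member's reaction energy and +1.5 kcal/mol that of the 3-fluorophenyl member's; the difference between the two changes by 1.1 kcal/mol, from +3.1 kcal/mol to +4.2 kcal/mol. Within the class (320 counted pairs from 264 reactions), this change of medium shifts a reaction energy by 2.3 kcal/mol and the difference within a pair by 0.4 kcal/mol, median sizes; in eight pairs out of ten the difference changes by at most 0.9 kcal/mol; for the 192 pairs that can be ranked in the gas phase, the ranking in the conductor-like model of acetonitrile is the same in 175, reversed in none and too close to call in 17; this pair is part of that count. Given a further pair from this class, estimate the difference in the conductor-like model of acetonitrile by the one in the gas phase; eight times out of ten the two lie within 0.9 kcal/mol; the ranking is kept in 175 of 192 ranked pairs; for a single reaction energy the median shift is 2.3 kcal/mol, two times the difference's 0.4 kcal/mol or more; the counts compare one setting with the other and give no verdict on the continuum model. Held against that rule, this pair's difference changes by 1.1 kcal/mol, outside the rule's 0.9 kcal/mol; the ranking is the same both times: the trifluoroacetyl member lies lower in the gas phase and in the conductor-like model of acetonitrile.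

How often such an estimate holds was counted on some computed cases of the class; for further cases it may hold less often.

With the geometries unchanged, a better level, ωB97M-V/def2-TZVP, gives gas-phase reaction energies of +4.9 kcal/mol for the trifluoroacetyl member and +8.1 kcal/mol for the 3-fluorophenyl member.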